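Start with the groups on the reacting atoms, as you can read them off the drawing: `COC(=O)[C:6](/[CH:1]=[N:2]/c1ccncc1)=[N+:9]=[N-:7]>>COC(=O)[c:6]1[cH:1][n:2](-c2ccncc2)[n:7][n:9]1`. The step drawn here, read from left to right, is a ring closure of an alpha-diazoimine to a 1,2,3-triazole. What do you find at C6? This carbon carries a methyl ester group, the diazo unit through N9, and C1, the carbon of the imine. And the diazo unit? Its inner nitrogen N9 has the formal positive charge, and its outer nitrogen N7 has the formal negative charge, with N7 bonded to N9 alone. Next door, C1 bears one hydrogen and is double-bonded to N2, and N2 carries a pyridine ring, attached through the ring carbon opposite the ring nitrogen. The five atoms N7, N9, C6, C1 and N2 form an open chain, with N2 and N7 at its two ends. Which bond has to form? N2-N7 is the new bond, and it closes that chain into a five-membered ring. The step joins two atoms of one molecule, so the product is an isomer of the reactant. What changes among the bonds already there? N2-C1 and C6-N9 each drop to a single bond, and C1-C6 rises to a double bond. What does each reacting atom bear now? N2 holds three bonds, to C1, to N7 and to the pyridine ring, and the formal charges on N9 and N7 are gone. The geometries come from B3LYP-D3(BJ)/def2-SVP; the barriers, electronic energies in the gas phase, count from the reactant at its lowest located minimum. From B3LYP-D3(BJ)/def2-SVP to ωB97M-V/def2-TZVP this step's barrier goes from 7.7 kcal/mol to 10.3 kcal/mol: by +2.6 kcal/mol. Of its class 80 steps are computed alike: for them that move has a median of +2.0 kcal/mol, and eight of ten lie between +0.4 kcal/mol and +2.6 kcal/mol: this step lies at the upper edge of that span. In eight of ten or more of these steps the class's median, added to the barrier at B3LYP-D3(BJ)/def2-SVP, gave the barrier at ωB97M-V/def2-TZVP to within 1.6 kcal/mol: on a next step of the class computed alike allow for that much. Taken as it is, this step's barrier at B3LYP-D3(BJ)/def2-SVP misses the one at ωB97M-V/def2-TZVP by 2.6 kcal/mol; once the median is added the distance is 0.6 kcal/mol (the sum: 9.7 kcal/mol): within the allowance. This step belongs to the 80 steps counted.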